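`C=C[N:5](N)[O:9][CH:8]=C`

Two bonds change in this reaction: N5-C8 forms and C8-O9 breaks. Which other reactions change the same two bonds, and what can their barriers say about this one before its own saddle point is located? The question is worth putting with care, since the answer rests on counted numbers and on nothing beyond them.

The case is read off its drawings. The reactant is `C=C[N:5](N)[O:9][CH:8]=C`. In it N5 carries an amino group and a vinyl group, and it is bonded to O9; O9 in turn holds the vinyl carbon C8. The product is `C=C[N+:5](N)([O-:9])[CH:8]=C`. Here C8 is attached to N5 directly, N5 bears a formal positive charge and O9 a formal negative one, while the bond between N5 and O9 is drawn in both structures. The vinyl group thus moves from oxygen to the neighbouring nitrogen, and the reacting atoms N5, C8 and O9 form a ring of three atoms at the transition state.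

What makes a class of this? The members of the class share this much: N5-C8 forms, and C8-O9 breaks, from one reactant molecule, in the RGD1 data set, computed anew at B3LYP-D3(BJ)/def2-SVP. Nothing else is shared by rule. The numbers of the class are counted over the 32 reactions of this class from the RGD1 data set that we have computed anew, each with a path of our own that joins its two ends.

The geometry comes before the energies. How wide is the range of the two distances at the saddle points counted in this way? The statistics include a 10th-percentile N5-C8 length of 1.55 Å at the transition states of the class and a 90th-percentile C8-O9 length of 2.04 Å. What do they give for the present case, when it is itself set aside? For the forming bond, the class card's estimate of 1.71 Å for N5-C8 at the transition state, made without this reaction, came out 0.17 Å too long. For the breaking bond, the class card's estimate of 1.80 Å for C8-O9 at the transition state, made without this reaction, came out 0.11 Å too long. The optimised saddle point of this reaction has 1.54 Å for N5-C8 and 1.69 Å for C8-O9 at the transition state. How far has either bond come at that point? Here bond orders are Wiberg bond orders in the IAO basis, at B3LYP-D3(BJ)/def2-SVP. By that count, at the transition state, C8-O9 is less advanced than N5-C8, and the saddle point is late.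

Now the energies, for which a convention is needed: energies are given in electronic energy at ωB97M-V/def2-TZVP//B3LYP-D3(BJ)/def2-SVP in the gas phase, unless something else is named, and a barrier is counted from the minimum at the reactant end of the path. The anchor is a median barrier of the class of 52.5 kcal/mol in electronic energy above the minimum at the reactant end of the path. Around it lie a 10th-percentile barrier of the class of 42.2 kcal/mol and a 90th-percentile barrier of the class of 74.7 kcal/mol. The companion figure for the two ends of the path is a median reaction energy of the class of 21.4 kcal/mol in electronic energy. These are statistics of a count, and the median is not this reaction's barrier.

How close does such a number come to this reaction? As it turned out, the class card's estimate of 52.6 kcal/mol for the barrier in electronic energy above the minimum at the reactant end of the path at ωB97M-V/def2-TZVP//B3LYP-D3(BJ)/def2-SVP in the gas phase, made without this reaction, came out 2.3 kcal/mol too high. How reliable is the procedure over the whole count? The test by omission returns a mean absolute error of 7.2 kcal/mol for the card's own estimate of the barrier in electronic energy (the median of the other members), each member left out in turn. What remains is the reaction's own result. The path through the three-atom ring has a 50.3 kcal/mol barrier in electronic energy above the minimum at the reactant end of the path at ωB97M-V/def2-TZVP//B3LYP-D3(BJ)/def2-SVP in the gas phase. The product end of that path corresponds to a reaction energy of 21.0 kcal/mol in electronic energy between the minima at the two ends of the path at ωB97M-V/def2-TZVP//B3LYP-D3(BJ)/def2-SVP in the gas phase.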